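What do the two molecules in `F[C:2](=[CH2:7])[CH:1]=[O:5].C1C[CH:8]=[CH:9]O1>>F[C:2]1=[CH:1][O:5][C@@H:9]2OCC[C@@H:8]2[CH2:7]1` become, bond by bond?

The step drawn here, read from left to right, is a hetero-Diels-Alder reaction of a heterodiene with an alkene.

The ring in which the bonds change runs through six atoms, in the order C7, C2, C1, O5, C9, C8. On the left, `[CH2:7]=[C:2](F)[CH:1]=[O:5]` is an aldehyde: its carbonyl carbon C1, double-bonded to O5, is joined to C2, and C2 carries fluorine and is double-bonded to the methylene end C7. Its partner `[CH:8]1=[CH:9]OCC1` is a dihydrofuran, a five-membered cyclic enol ether: C8 and C9 share its double bond, and C9 is bonded to the ring oxygen. On the right stands one molecule, `F[C:2]1=[CH:1][O:5][C@@H:9]2OCC[C@@H:8]2[CH2:7]1`, in which a six-membered ring containing O5 is fused to the five-membered ring at C8 and C9. Two bonds form: C7-C8 and O5-C9. C7-C2, C1-O5 and C8-C9 each drop to a single bond, and C2-C1 rises to a double bond. In the product, C2 is a fluorinated alkene carbon. C9 is an acetal carbon: it carries O5 and the oxygen of the five-membered ring. C8 and C9 each bear one hydrogen and are the two stereocentres as drawn.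

Both reaction energies are differences between the separate, relaxed molecules of the two sides, product side less reactant side; throughout this class two molecules become one; energies, geometries and harmonic frequencies alike come from B3LYP-D3(BJ)/def2-SVP, gas phase. In electronic energy the reaction energy is -33.9 kcal/mol, with zero-point energy -28.4 kcal/mol: this step's correction comes to +5.5 kcal/mol. The correction is a change in zero-point energy, the energy that every vibration keeps even at absolute zero: two molecules end as one, so free motion has turned into further vibrations, and the product side holds more zero-point energy. Over 22,029 computed steps of every class in which two molecules become one (up to 28 non-hydrogen atoms), around a median of +4.5 kcal/mol, four in five of the corrections lie from +3.4 kcal/mol to +5.6 kcal/mol; for a step whose class is not counted, that gives: electronic reaction energy plus 4.5 kcal/mol, margin 1.1 kcal/mol. That margin comes from the classes counted, most of them cycloadditions, and holds less often outside them. In this one class 174 steps are counted: median correction +5.3 kcal/mol, four fifths of them between +4.9 kcal/mol and +6.0 kcal/mol; this step's own correction lies inside that range. Knowing the class sharpens the estimate: add 5.3 kcal/mol to the electronic reaction energy of a further step to reach the one with zero-point energy, margin 0.7 kcal/mol, as far as that range reaches from the median; what the margin covers is the correction's spread, not the error of a reaction energy. Here the rule by the count of molecules yields -29.4 kcal/mol and the calculation -28.4 kcal/mol: a gap of 1.0 kcal/mol, inside that rule's margin of 1.1 kcal/mol. By the class's rule the estimate is -33.9 kcal/mol plus 5.3 kcal/mol, or -28.6 kcal/mol: a gap of 0.2 kcal/mol to the computed -28.4 kcal/mol, inside that rule's margin of 0.7 kcal/mol; on this step the class's rule is the closer of the two.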